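At the reactant end of the path, every bond still stands as drawn on the left of `CC[C@@H]1[C@@H]([N+](=O)[O-])[C@H:7]2[CH:8]=[N:1][C@:2]1(C)[N:4]=[N:9]2>>CC[C@@H]1[C@@H]([N+](=O)[O-])[CH:7]=[CH:8][N:1]=[C:2]1C.[N:9]#[N:4]`. The step drawn here, read from left to right, is a retro-Diels-Alder loss of dinitrogen from the bicyclic adduct of an azine and an alkene. The reactant, `CC[C@@H]1[C@@H]([N+](=O)[O-])[C@H:7]2[CH:8]=[N:1][C@:2]1(C)[N:4]=[N:9]2`, has two bridgehead carbons, C2 and C7, and three bridges of two atoms each run between them. One bridge is the pair N4 and N9, joined by the nitrogen-nitrogen double bond N4-N9, with N4 on C2 and N9 on C7. The second bridge is the pair N1 and C8, joined by a carbon-nitrogen double bond, with N1 on C2 and C8 on C7. The third bridge is a saturated pair of carbons: the one on C2 bears an ethyl group, and the one on C7 bears a nitro group.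

The two bridgeheads carry different things. C2 holds no hydrogen: its four neighbours are N1, N4, the carbon of a methyl group and the ethyl-bearing ring carbon. C7 holds one hydrogen, and its other neighbours are C8, N9 and the nitro-bearing ring carbon. C8 also holds one hydrogen.

Two bonds break in this step, C2-N4 and N9-C7, and each joins a bridgehead to the nitrogen bridge. No new link between separate atoms appears anywhere in the drawing. Once both bonds are gone, N4 and N9 leave as `[N:9]#[N:4]`, dinitrogen, and the double bond N4-N9 of the reactant has become a triple bond. The rest of the change lies in the bridge that stays. C2-N1 rises to a double bond, C8-N1 drops to a single bond, and C7-C8 rises to a double bond.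

The organic product, `CC[C@H]1[C:2](C)=[N:1][CH:8]=[CH:7][C@@H]1[N+](=O)[O-]`, is a six-membered ring holding one nitrogen atom and five carbons. In it, the methyl group sits on a carbon that is double-bonded to the ring nitrogen, and the ring also holds a carbon-carbon double bond between two carbons that each bear one hydrogen. The ethyl-bearing and nitro-bearing carbons stay saturated, and they remain neighbours in the ring. The ethyl-bearing carbon is attached to C2, and the nitro-bearing carbon is attached to C7.

At B3LYP-D3(BJ)/def2-SVP in the gas phase: electronic energies, counted from the minimum at the reactant end of the path; a bond's progress is the share made of its change in Wiberg bond order between the path's two ends. 6.0 kcal/mol is the barrier, -35.2 kcal/mol the reaction energy. The saddle point has C2-N4 at 1.77 Å (bond order 0.60) and N9-C7 at 1.84 Å (bond order 0.58). The 376 steps of its class, computed alike, have a median of 39% for how far the two breaking bonds have come at the saddle point, and eight of ten lie between 36% and 42%; here it is 36% on the mean: this step lies at the lower edge of that span, within a point of its end. Halved at the median of their reaction energies, -35.3 kcal/mol, these steps show a median of 38% at the saddle points of the more downhill half and of 39% in the other half: within a point of each other: in this class the two halves do not part; this step is of the less downhill half. Three classes, computed alike and ordered by their median reaction energies, each with that median and, behind it, the median of how far the bonds have come at its saddle points: this step's own class, 376 steps: -35.3 kcal/mol, 39%; 227 steps of the kind a 1,3-dipolar cycloaddition of an azimine to an alkene: -29.2 kcal/mol, 38%; 709 steps of the kind an electrocyclic ring opening of a cyclobutenone to a vinylketene: -1.0 kcal/mol, 59%. In this step's class the bonds have come within 3 points of the class's median in eight of ten or more of the steps: so much to allow for on a next step of the class.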